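`[BH3-:6][NH3+:1].c1ccc(/[CH:8]=[N:9]/c2ccco2)cc1`

Two bonds have to be made, H1-N9 and H6-C8, and two have to be given up: H1-N1 breaks and B6-H6 breaks. The whole step is `[BH3-:6][NH3+:1].c1ccc(/[CH:8]=[N:9]/c2ccco2)cc1>>[BH2:6][NH2:1].c1ccc([CH2:8][NH:9]c2ccco2)cc1`. In `[BH3-:6][NH3+:1]` the boron atom B6 carries a formal negative charge and the hydrogen H6, while the neighbouring nitrogen N1 carries a formal positive charge and the hydrogen H1. The partner `c1ccc(/[CH:8]=[N:9]/c2ccco2)cc1` offers a carbon-nitrogen double bond whose carbon end, C8, bears the phenyl ring and whose nitrogen end, N9, bears the furyl ring. H6 goes from boron to C8, and H1 goes from N1 to N9. As drawn, C8-N9 drops to a single bond in the amine `c1ccc(CNc2ccco2)cc1`, and what remains of the boron compound is `BN`, without formal charges.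

The saddle point of this double hydrogen transfer and the minima on both sides of it were optimised at B3LYP-D3(BJ)/def2-SVP; each further level enters as a single point on those geometries. Two questions are open. How high is the barrier at the level of the geometries, and what does each of the other levels make of the same step? How much energy does the step set free at each of them? For the energies a convention is needed: the level is B3LYP-D3(BJ)/def2-SVP in the gas phase and the energies are given in electronic energy, unless something else is named; a barrier is counted from the separated molecules.

With the geometries' own level, the hydrogen transfer has a 7.8 kcal/mol barrier in electronic energy above the separated molecules at B3LYP-D3(BJ)/def2-SVP in the gas phase. The single points, taken one functional after another, come next. The first of them yields an 18.1 kcal/mol barrier in electronic energy above the separated molecules at B3LYP/6-31G(d)//B3LYP-D3(BJ)/def2-SVP in the gas phase. With the dispersion term included, the calculation finds a 10.9 kcal/mol barrier in electronic energy above the separated molecules at B3LYP-D3(BJ)/6-31G(d)//B3LYP-D3(BJ)/def2-SVP in the gas phase. The remaining level assigns the step an 11.0 kcal/mol barrier in electronic energy above the separated molecules at M06-2X/6-31G(d)//B3LYP-D3(BJ)/def2-SVP in the gas phase.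

The reaction energies are taken in the same order. The optimisation level itself gives a reaction energy of -20.7 kcal/mol in electronic energy between the separate, relaxed molecules of the two sides at B3LYP-D3(BJ)/def2-SVP in the gas phase. Then comes a reaction energy of -16.2 kcal/mol in electronic energy between the separate, relaxed molecules of the two sides at B3LYP/6-31G(d)//B3LYP-D3(BJ)/def2-SVP in the gas phase. The next single points lead to a reaction energy of -18.1 kcal/mol in electronic energy between the separate, relaxed molecules of the two sides at B3LYP-D3(BJ)/6-31G(d)//B3LYP-D3(BJ)/def2-SVP in the gas phase. The list closes with a reaction energy of -21.4 kcal/mol in electronic energy between the separate, relaxed molecules of the two sides at M06-2X/6-31G(d)//B3LYP-D3(BJ)/def2-SVP in the gas phase.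

What remains is the distance of each barrier from the value at the geometries' own level. Going from B3LYP-D3(BJ)/def2-SVP to B3LYP/6-31G(d)//B3LYP-D3(BJ)/def2-SVP, in electronic energy in the gas phase, raises the barrier, counted from the separated molecules, by 10.3 kcal/mol. Going from B3LYP-D3(BJ)/def2-SVP to B3LYP-D3(BJ)/6-31G(d)//B3LYP-D3(BJ)/def2-SVP, in electronic energy in the gas phase, raises the barrier, counted from the separated molecules, by 3.1 kcal/mol. Going from B3LYP-D3(BJ)/def2-SVP to M06-2X/6-31G(d)//B3LYP-D3(BJ)/def2-SVP, in electronic energy in the gas phase, raises the barrier, counted from the separated molecules, by 3.2 kcal/mol.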